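In `CCC[CH2:8][OH:6].CS(=O)(=O)/[N:5]=[CH:9]/C>>CCC[CH:8]=[O:6].CS(=O)(=O)[NH:5][CH2:9]C`, C8 of the alcohol carries a propyl chain, the hydroxyl oxygen O6 with its hydrogen H6, and the hydrogen H8. C9 of the imine carries a methyl group and a double bond to N5, and N5 bears the methanesulfonyl group. As drawn, from left to right, this step is an uncatalysed transfer of two hydrogens from an alcohol to an imine. As drawn, H8-C9 and H6-N5 form, while H8-C8 and O6-H6 break. In the products C8-O6 rises to a double bond and C9-N5 drops to a single bond.

From the structures one would expect both hydrogens to move in a single transition state. The forecaster reasoned that the methanesulfonyl group would make C9 a better acceptor for H8. It thought that the propyl group on C8 would help to release that hydrogen and that the methyl group on C9 would slightly slow its arrival. The forecaster reasoned that a double transfer with no catalyst would stretch a strong carbon-hydrogen bond and a strong oxygen-hydrogen bond at once. The forecaster concluded that this stretching would outweigh the help of the sulfonyl group. For the overall balance, the forecaster reasoned that the bonds gained and lost would roughly cancel. It reasoned that the sulfonyl group would tip that balance and that the step should run downhill.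

To put a number on the climb, unless something else is named, barriers are counted from the separated molecules and given in electronic energy, in the gas phase, at ωB97M-V/def2-TZVP//B3LYP-D3(BJ)/def2-SVP. On that footing the calculation finds a barrier of 26.1 kcal/mol at ωB97M-V/def2-TZVP//B3LYP-D3(BJ)/def2-SVP in the gas phase, in electronic energy, above the separated molecules. On the height of this climb, the blind forecast of 38.0 kcal/mol for the barrier in electronic energy above the separated molecules at ωB97M-V/def2-TZVP//B3LYP-D3(BJ)/def2-SVP in the gas phase lies 11.9 kcal/mol over the calculated value.

The separated molecules are one starting point for the count. The two partners also form a complex, and the same saddle point carries a barrier of 34.0 kcal/mol at ωB97M-V/def2-TZVP//B3LYP-D3(BJ)/def2-SVP in the gas phase, in electronic energy, above the complex of the two partners. The two zeros can also be compared at the level that supplied the geometries. Counted from the complex of the two partners the barrier in electronic energy at B3LYP-D3(BJ)/def2-SVP in the gas phase is 13.6 kcal/mol higher than counted from the separated molecules. One caution: in a basis of this size each partner borrows the other's basis functions once the two are close, which lowers the complex and the transition state by a few kcal/mol against the separated molecules (basis-set superposition).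

The next question concerns the method applied to structures that stay fixed. Side by side, with the saddle point and the minima on both sides kept as optimised at B3LYP-D3(BJ)/def2-SVP, the barrier in electronic energy above the separated molecules in the gas phase comes to 15.4 kcal/mol at B3LYP-D3(BJ)/def2-SVP, 23.2 kcal/mol at M06-2X/6-31G(d), 23.8 kcal/mol at ωB97X-D/6-311+G(d,p), 19.0 kcal/mol at ωB97X-D/def2-SVP and 26.1 kcal/mol at ωB97M-V/def2-TZVP. The shifts can be taken one at a time. In electronic energy in the gas phase, the change from B3LYP-D3(BJ)/def2-SVP to ωB97X-D/def2-SVP//B3LYP-D3(BJ)/def2-SVP raises the barrier, counted from the separated molecules, by 3.6 kcal/mol. Next, in electronic energy in the gas phase, the change from B3LYP-D3(BJ)/def2-SVP to M06-2X/6-31G(d)//B3LYP-D3(BJ)/def2-SVP raises the barrier, counted from the separated molecules, by 7.8 kcal/mol. Likewise, in electronic energy in the gas phase, the change from B3LYP-D3(BJ)/def2-SVP to ωB97X-D/6-311+G(d,p)//B3LYP-D3(BJ)/def2-SVP raises the barrier, counted from the separated molecules, by 8.4 kcal/mol.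

There remains the place where the step leads. The path closes with a reaction energy of -10.4 kcal/mol at ωB97M-V/def2-TZVP//B3LYP-D3(BJ)/def2-SVP in the gas phase, in electronic energy, between the minima at the two ends of the path. Beside it stands a reaction energy of -11.2 kcal/mol at B3LYP-D3(BJ)/def2-SVP in the gas phase, in electronic energy, between the minima at the two ends of the path. The calculation also yields a reaction energy of -9.3 kcal/mol at ωB97M-V/def2-TZVP//B3LYP-D3(BJ)/def2-SVP in the gas phase, in electronic energy, between the separate, relaxed molecules of the two sides. The blind forecast of -9.0 kcal/mol for the reaction energy in electronic energy between the separate, relaxed molecules of the two sides at ωB97M-V/def2-TZVP//B3LYP-D3(BJ)/def2-SVP in the gas phase lies 0.3 kcal/mol over the calculated value and counts as a hit.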